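How do these two small molecules become a ring, and how high is the barrier on the way there?

Good question. Let us take it slowly and start with what the drawing itself tells us: `C/[N+:4]([CH2-:1])=[CH:3]/[C:9](C)=O.[CH:8]#[CH:6]>>C[N:4]1[CH2:1][CH:6]=[CH:8][C@@H:3]1[C:9](C)=O`. In `[CH2-:1]/[N+:4](C)=[CH:3]\[C:9](C)=O` the reacting atoms are C1 and C3, and both sit on the same nitrogen, N4. That nitrogen carries a methyl group and a formal positive charge. C1 is a methylene end with a formal negative charge, held to N4 by a single bond. C3 is double-bonded to N4, holds one hydrogen and bears an acetyl group through C9, the carbonyl carbon. The other partner, `[CH:8]#[CH:6]`, has two carbons, C6 and C8, joined by a triple bond, with one hydrogen on each.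

Now read across the arrow to `C[C:9](=O)[C@H:3]1[CH:8]=[CH:6][CH2:1][N:4]1C`. C1 is bonded to C6 and C3 is bonded to C8, so two bonds form: C1-C6 and C3-C8. C6 and C8 remain joined, by a double bond as drawn, and the C3-N4 double bond drops to a single bond. C3 keeps its acetyl group, and N4 keeps its methyl group. The drawn product holds a five-membered ring with one nitrogen in it.

As drawn, from left to right, this step is a 1,3-dipolar cycloaddition of an azomethine ylide to an alkyne.

The drawing leaves the height of the path open, and for that we turn to the calculation. For the energies, unless something else is named, barriers are counted from the complex of the two partners and given in electronic energy, in the gas phase, at B3LYP-D3(BJ)/def2-SVP. For the bonds, the bond orders are of Wiberg's kind, in the IAO basis and the charges are IAO charges. The path runs in one stage.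

Keep your eye on the pairs C3 and C8, and C1 and C6, at a point on the climb: once 24% of the stretch of the path in which the bonds change lies behind, the electronic energy at B3LYP-D3(BJ)/def2-SVP in the gas phase has come to 6.7 kcal/mol above the complex of the two partners; C3-C8 measures 2.56 Å (bond order 0.17), C1-C6 measures 2.34 Å (0.24).

Where does the transition state lie? The transition state lies at 28% of the stretch of the path in which the bonds change.

How high does it stand? The calculation gives a 6.9 kcal/mol barrier in electronic energy above the complex of the two partners at B3LYP-D3(BJ)/def2-SVP in the gas phase. Beside it stands a 9.0 kcal/mol barrier in electronic energy above the complex of the two partners at ωB97M-V/def2-TZVP//B3LYP-D3(BJ)/def2-SVP in the gas phase.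

How far have the two forming bonds come at the transition state? The two forming bonds have made 23% of their change in bond order at the transition state, on average: by that measure (under 40% early, over 60% late) it is early; where it lies on the way, in per cent of the stretch, is another measure.

Back to C3 and C8, and to C1 and C6: once 75% of the stretch of the path in which the bonds change lies behind, the electronic energy at B3LYP-D3(BJ)/def2-SVP in the gas phase has come to 30.6 kcal/mol below the complex of the two partners; C3-C8 measures 2.01 Å (bond order 0.71), C1-C6 measures 1.62 Å (0.94).

The point at 75% of that stretch is not the path's end: its energy stands 32.6 kcal/mol above the minimum at the product end of the path. The step as a whole has a reaction energy that comes to -63.2 kcal/mol in electronic energy between the minima at the two ends of the path at B3LYP-D3(BJ)/def2-SVP in the gas phase.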